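Start with the ring of six reacting atoms at the saddle point, and read it off this reaction: `N#C[C:5]1=[CH:7][CH:8]=[CH:6]C1.COC[C:1](C)=[S:3]>>COC[C@@:1]1(C)[C@H:6]2C[C@:5](C#N)([CH:7]=[CH:8]2)[S:3]1`. As drawn, from left to right, this step is a hetero-Diels-Alder reaction of a diene with a thiocarbonyl compound.

Which atoms make up that ring? They are C1, S3, C5, C7, C8 and C6, and the transition state is exo, with methoxymethyl as the reference group. What are the two molecules? The diene `N#C[C:5]1=[CH:7][CH:8]=[CH:6]C1` is a five-membered carbon ring: C5 is doubly bonded to C7, C8 is doubly bonded to C6, and a methylene carbon links C6 to C5. You find the cyano group on C5. Its partner `COC[C:1](C)=[S:3]` is a thioketone, whose carbon C1 has a double bond to S3 and bears a methyl group and a methoxymethyl group.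

Which bonds change? C6-C1 forms, joining one end of the diene to the thiocarbonyl carbon, and C5-S3 forms at the end that bears the cyano group. C6-C8, C7-C5 and C1-S3 each drop to a single bond, while C8-C7 rises to a double bond. What is new in the product? A sulfur-containing ring now spans C5 and C6, which the methylene carbon bridges. C1 bears S3, C6, the methyl group and the methoxymethyl group, and C5 bears S3 and the cyano group.

Harmonic frequencies, geometries and energies all come from B3LYP-D3(BJ)/def2-SVP; ideal gases, 1 atm each, 298.15 K; both barriers are heights above the separated molecules; throughout this class two molecules meet at the saddle point. A Gibbs free energy of activation adds to the electronic barrier the changes in zero-point energy, thermal enthalpy and, times minus the temperature, entropy. This step shows 4.0 kcal/mol as electronic barrier and 20.2 kcal/mol in free energy, hence a correction of +16.2 kcal/mol. Taken alone the entropy term amounts to +15.0 kcal/mol; joining two freely moving molecules into one unit at the saddle point trades translation and rotation for vibration. Four in five of 148 counted steps of the class show a correction from +13.8 kcal/mol to +15.8 kcal/mol, median +14.7 kcal/mol; this step's correction lies over that range. An estimate for a further step of the class: its electronic barrier and 14.7 kcal/mol on top, give or take 1.1 kcal/mol; at least four counted steps in five bear that out. Tried on this step: 4.0 kcal/mol and 14.7 kcal/mol add up to 18.7 kcal/mol; the calculation gives 20.2 kcal/mol: 1.5 kcal/mol off, outside the margin.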